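What the forecaster had in this case is easily stated: the drawn structures of both sides, the bonds that change, and the names of the level and the medium. It had no energy, no length and no bond order from the calculation. The step in question is drawn as `[CH:6]#[N+:2][CH2-:7].COC(OC)[CH:9]=[C:4](C)C>>COC(OC)[C@@H:9]1[CH:6]=[N:2][CH2:7][C:4]1(C)C`. The step drawn here, read from left to right, is a 1,3-dipolar cycloaddition of a nitrile ylide to an alkene. Partner A is `[CH:6]#[N+:2][CH2-:7]`, which bears N2, C6 and C7, and partner B is `COC([CH:9]=[C:4](C)C)OC`, which bears C4 and C9.

Read from the drawing, partner A is a chain of three heavy atoms, C6, N2 and C7, with a positive formal charge on N2 and a negative one on C7. In partner B, C9 and C4 are joined by a double bond; C9 carries a dimethoxymethyl group and a hydrogen, and C4 carries two methyl groups. The two bonds that form are C6-C9 and C7-C4, and C9-C4 drops to a single bond while N2-C6 drops from a triple to a double bond. The product is drawn with a five-membered ring that holds one nitrogen. In it, N2 lies between C6 and C7, the methyl groups remain on C4, and the dimethoxymethyl group remains on C9. The drawing gives no height and no distance, and those were what the forecaster had to supply.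

The forecaster reasoned toward the barrier from the electronic character of the partners. The forecaster judged partner A to be electron-rich and partner B to be essentially neutral. It reasoned that the main orbital interaction would run from a high-lying occupied orbital of partner A to the empty orbital of partner B, and that the addition should be fast. The forecaster argued that the two methyl groups on C4 would make the C7-C4 bond costly to build. The dimethoxymethyl group on C9 was thought to give hardly any electronic activation. Both points were thought to raise the barrier. The forecaster concluded with a single figure for its height.

For the lengths, the forecaster expected the two new bonds to be unequal at the saddle point. The forecaster reasoned that C6 would be electrophilic (probably a mistake, as this carbon is usually the nucleophilic end of a nitrile ylide) and carbene-like and that C9 would be the easier carbon to reach. C6-C9 should therefore be the more advanced bond, and C7-C4 should stay the longer of the two. The forecaster reasoned that a ring closure trading two pi bonds for two sigma bonds would be strongly exothermic. From this it inferred that the transition state should sit early along the path.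

The calculation now takes over. Unless something else is named, barriers are counted from the separated molecules and given in electronic energy, in the gas phase, at ωB97M-V/def2-TZVP//B3LYP-D3(BJ)/def2-SVP. The path has a single stage. The calculation gives a 7.1 kcal/mol barrier above the separated molecules, in electronic energy at B3LYP-D3(BJ)/def2-SVP in the gas phase. The 11.7 kcal/mol of electronic energy to distort partner A, the 6.5 kcal/mol of electronic energy to distort partner B and the electronic interaction energy of -11.1 kcal/mol between them add up to the barrier of 7.1 kcal/mol in electronic energy above the separated molecules at B3LYP-D3(BJ)/def2-SVP in the gas phase. On the convention set out above, the step has a 10.0 kcal/mol barrier above the separated molecules, in electronic energy at ωB97M-V/def2-TZVP//B3LYP-D3(BJ)/def2-SVP in the gas phase. The blind forecast of 10.0 kcal/mol for the barrier in electronic energy above the separated molecules at ωB97M-V/def2-TZVP//B3LYP-D3(BJ)/def2-SVP in the gas phase turned out exactly right, which counts as a hit. The step as a whole comes to a -74.7 kcal/mol reaction energy between the separate, relaxed molecules of the two sides, in electronic energy at ωB97M-V/def2-TZVP//B3LYP-D3(BJ)/def2-SVP in the gas phase.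

Turning to the geometry, the optimised structure has a C6-C9 distance of 2.38 Å at the transition state. The forecast of 2.25 Å for C6-C9 turned out 0.13 Å too short, which counts as a hit. The other forming bond shows a C7-C4 distance of 2.51 Å. The forecast of 2.55 Å for C7-C4 turned out 0.04 Å too long, which counts as a hit. C6-C9 at the transition state, 2.38 Å, is shorter than C7-C4, 2.51 Å. The closed ring has a C6-C9 distance of 1.52 Å at the product end of the path and a C7-C4 distance of 1.56 Å.

For what remains, by bond order is meant the Wiberg bond order in the IAO basis, by charge the IAO charge, at B3LYP-D3(BJ)/def2-SVP. The saddle point carries a bond order of 0.24 for C6-C9 at the transition state and a bond order of 0.23 for C7-C4. Beside them, the same structure has a bond order of 1.61 for C9-C4 and a bond order of 1.44 for N2-C7. On average the two forming bonds stand at 24% of their change in bond order. At the transition state, C6-C9 and C7-C4 are about equally far along. The blind forecast that the transition state would be early holds: the saddle point is early.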